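`CN=[C:2]=[N:1]C(C)C.C[C:3](=[O:6])[OH:8]>>C/N=[C:2](/[NH:1]C(C)C)[O:6][C:3](C)=[O:8]`

`C[N:7]=[C:2]=[N:1]c1ncco1.C[C:3](=[O:6])[OH:8]>>C/[N:7]=[C:2](/[NH:1]c1ncco1)[O:6][C:3](C)=[O:8]`

Each of the two reactions drawn here, read from left to right, is an addition of a carboxylic acid to a carbodiimide over a ring of six, giving the O-acylisourea.

What stays the same in the isopropyl member and the oxazol-2-yl member is the acid and the working part of the carbodiimide. The acid is acetic acid: C3 carries a methyl group, the carbonyl oxygen O6 and the hydroxyl oxygen O8, which holds H8. The carbodiimide is a chain of two nitrogens with C2 between them, double-bonded to each. One of these nitrogens carries a methyl group in both members; the other is N1. Both reactions make the same drawn changes: N1-H8 forms, C2-O6 forms and O8-H8 breaks. N1-C2 drops to a single bond, O6-C3 drops to a single bond, and C3-O8 rises to a double bond. The one group that is changed sits directly on N1, an atom that gains a bond: the isopropyl member has an isopropyl group there, the oxazol-2-yl member an oxazol-2-yl group. The isopropyl group is a single carbon bearing two methyl groups. The oxazol-2-yl group is a five-membered ring of three carbons, one nitrogen and one oxygen, attached through the ring carbon that stands between that nitrogen and that oxygen. Each product is an O-acylisourea: C2 carries O6, which bears the acetyl group, keeps its double bond to the methyl-bearing nitrogen, and holds N1, which now carries the former H8 and the changed group.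

The kind of energy and the medium stay the same throughout: electronic energy, in the gas phase; no structure is optimised anew for either level: the geometries are those of B3LYP-D3(BJ)/def2-SVP; either member's barrier starts from the separated molecules; no lower barrier is named where the two lie within 1.0 kcal/mol.

The isopropyl member comes to a barrier of 8.4 kcal/mol at M06-2X/def2-TZVP, the oxazol-2-yl member to one of 11.2 kcal/mol: the isopropyl member has the lower barrier, by 2.8 kcal/mol.

The isopropyl member's barrier stands at 6.8 kcal/mol and the oxazol-2-yl member's at 10.2 kcal/mol at ωB97M-V/def2-TZVP; the gap is 3.4 kcal/mol, and the lower barrier is the isopropyl member's.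

The change from M06-2X/def2-TZVP to ωB97M-V/def2-TZVP moves the isopropyl member's barrier by -1.6 kcal/mol and the oxazol-2-yl member's by -1.0 kcal/mol: the gap (the oxazol-2-yl member's barrier less the isopropyl member's) goes from +2.8 kcal/mol to +3.4 kcal/mol and so moves by 0.6 kcal/mol.

With 42 pairs of 43 reactions of this class counted, by size, the median move is 1.5 kcal/mol for a barrier and 0.2 kcal/mol for a gap, and eight gaps of ten move by 0.3 kcal/mol or less; of the 23 pairs whose gap is called at M06-2X/def2-TZVP, the order at ωB97M-V/def2-TZVP is the same in 23, the reverse in none and too close to call in none; the class's count takes in this pair too.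

As for a further pair of this class, the gap at ωB97M-V/def2-TZVP is usually found within 0.3 kcal/mol of the gap at M06-2X/def2-TZVP; the barriers themselves move at least twice as far: 1.5 kcal/mol in the median against 0.2 kcal/mol; these numbers leave aside how near either level comes to the truth.

With 0.6 kcal/mol, the move of this pair's gap lies beyond the allowance of 0.3 kcal/mol; the pair's order holds: the isopropyl member has the lower barrier at M06-2X/def2-TZVP and at ωB97M-V/def2-TZVP.

How often such an estimate holds was counted on some computed cases of the class; for further cases it may hold less often.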